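`C[Si](C)(C)O[C:8]1=[CH:4][C@@H:1](C)[S:7](=O)(=O)[CH2:6]1>>C[Si](C)(C)O[C:8](/[CH:4]=[CH:1]/C)=[CH2:6].O=[S:7]=O`

`C[C@@H:1]1[CH:4]=[C:8](c2cccc([N+](=O)[O-])c2)[CH2:6][S:7]1(=O)=O>>C/[CH:1]=[CH:4]/[C:8](c1cccc([N+](=O)[O-])c1)=[CH2:6].O=[S:7]=O`

Taken from left to right as drawn, each of the two reactions is a cheletropic loss of sulfur dioxide from a 3-sulfolene to a diene.

Both reactions have one molecule on the left-hand side and two on the right-hand side, and the same labelled atoms change their bonds in each. On the left-hand side stands a five-membered ring of C1, C4, C8, C6 and S7. S7 bears two oxygen atoms and is bonded to C1 and to C6; C1 carries a methyl group, C6 is a methylene carbon, and a double bond joins C4 and C8. On the right-hand side stand an open-chain diene, with the carbon atoms in the sequence C1, C4, C8, C6, and sulfur dioxide, which holds S7 and its two oxygen atoms. The bonds C1-S7 and C6-S7 break, and the ring is gone. C1-C4 rises to a double bond, C8-C6 rises to a double bond, and C4-C8 drops to a single bond. The one group that is changed stands on C8. In the trimethylsiloxy member it is bonded to C8 through its oxygen atom; in the 3-nitrophenyl member it is bonded to C8 through a carbon of a benzene ring, with the nitro group in the meta position. On the left-hand side C8 is a ring atom of the double bond, next to C6, which is bonded to S7. On the right-hand side C8 is an inner carbon of the diene, doubly bonded to C6.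

Structures are not part of the comparison: reactants and products are those optimised at B3LYP-D3(BJ)/def2-SVP for both levels; for both members the reaction energy is taken between the separate, relaxed molecules of the two sides, right-hand side less left-hand side; only the level changes; the reaction energies stay electronic and in the gas phase; which member has the lower, that is the more negative, reaction energy is said only for differences above 1.0 kcal/mol.

The trimethylsiloxy member's reaction energy at B3LYP-D3(BJ)/def2-SVP amounts to 8.6 kcal/mol, the 3-nitrophenyl member's to 9.3 kcal/mol: a difference of 0.7 kcal/mol, too close to call.

The trimethylsiloxy member has a reaction energy of 11.5 kcal/mol at B3LYP-D3(BJ)/def2-TZVP, the 3-nitrophenyl member one of 12.9 kcal/mol; the trimethylsiloxy member's reaction energy is the lower of the two, by 1.4 kcal/mol.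

The 3-nitrophenyl member's reaction energy less the trimethylsiloxy member's equals the energy of an exchange on paper, in which the 3-nitrophenyl member's reaction runs forwards and the trimethylsiloxy member's backwards.

The trimethylsiloxy member's reaction energy shifts by +2.9 kcal/mol between B3LYP-D3(BJ)/def2-SVP and B3LYP-D3(BJ)/def2-TZVP; the 3-nitrophenyl member's shifts by +3.6 kcal/mol; the difference between the two changes by 0.7 kcal/mol, from +0.7 kcal/mol to +1.4 kcal/mol.

From 294 reactions of this class 438 pairs were formed and counted: a reaction energy shifts by 4.2 kcal/mol in the median, a difference by 0.6 kcal/mol (sizes only); eight in ten differences change by 1.3 kcal/mol at most; 330 pairs can be ranked at B3LYP-D3(BJ)/def2-SVP, and at B3LYP-D3(BJ)/def2-TZVP the ranking is unchanged in 299, reversed in none and lost, as too close, in 31; this pair was itself counted for the class.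

For one more pair from the class, the difference at B3LYP-D3(BJ)/def2-TZVP can be put equal to the one at B3LYP-D3(BJ)/def2-SVP, a rule that is off by 1.3 kcal/mol or less eight times out of ten; of the 330 ranked pairs the ranking survives in 299; for a single reaction energy the median shift is 4.2 kcal/mol: at least twice a difference's 0.6 kcal/mol; agreement between the two settings is counted; the accuracy of either level is a separate matter.

This pair's own difference changes by 0.7 kcal/mol between the two settings, within the rule's 1.3 kcal/mol; at B3LYP-D3(BJ)/def2-SVP no lower member can be named, while at B3LYP-D3(BJ)/def2-TZVP the trimethylsiloxy member lies lower.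

How often such an estimate holds was counted on some computed cases of the class; for further cases it may hold less often.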